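`CCC/C(C)=[C:1]1/[CH2:3][C:4](=O)[O:8]1`

The bonds to settle here are C3-C1 and C4-O8, and both lie in the ring of the reactant in this reaction as drawn: `CCC/C(C)=[C:1]1/[CH2:3][C:4](=O)[O:8]1>>CCCC(C)=[C:1]=[O:8].O=[C:4]=[CH2:3]`. As drawn, from left to right, this step is a [2+2] cycloreversion of a 4-alkylidene beta-lactone to two ketenes.

The reactant is one molecule built on a four-membered ring of C1, C3, C4 and O8. Going round that ring, C1 is joined to C3 and to O8, C3 is joined to C1 and to C4, and O8 bridges C4 and C1. C3 is a plain methylene carbon, with two hydrogens and nothing else on it. C4 is a carbonyl carbon: besides its two ring bonds it has a double bond to an oxygen outside the ring, and with O8 it makes up the ester group of the ring. O8 has just its two ring bonds, one to C4 and one to C1. C1 bears no hydrogen. Outside the ring it has a double bond to a carbon that carries a methyl group and a propyl chain, and those two groups are the only alkyl groups in the molecule.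

Two bonds break in this step: C3-C1 and C4-O8. They share no atom, so the ring comes apart into two fragments, one with C1 and O8, the other with C3 and C4. No bond forms between atoms that were apart in the reactant. C1 keeps its double bond to the carbon with the methyl group and the propyl chain. C3-C4 rises to a double bond, which gives a ketene with C4 between C3 and its carbonyl oxygen, and with C3 still carrying its two hydrogens. O8-C1 rises to a double bond, which gives the second ketene, with C1 between O8 and the carbon bearing the two alkyl groups.

In this class one molecule passes through the saddle point; level, geometries and harmonic frequencies: B3LYP-D3(BJ)/def2-SVP; an ideal gas, 298.15 K, 1 atm; barriers count from the reactant at its lowest located minimum. From electronic to Gibbs free energy a barrier adds three changes: zero-point energy, thermal enthalpy, and entropy times minus the temperature. This reaction's barrier: 52.1 kcal/mol in electronic energy, 48.4 kcal/mol in free energy; the correction is -3.7 kcal/mol. The entropy term alone comes to -1.1 kcal/mol: a single molecule keeps its translation and nearly all its rotation on the way to the saddle point. 55 reactions of the class are counted: their median correction is -3.2 kcal/mol, and four of five run from -3.7 kcal/mol to -2.8 kcal/mol; here it lies at the lower end of that range. What to try on a further reaction of the class: take off 3.2 kcal/mol, allow a margin of 0.5 kcal/mol; at least four cases in five stayed inside that. What the median correction gives here, 48.9 kcal/mol, misses the computed 48.4 kcal/mol by 0.5 kcal/mol: inside the margin.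

How often such an estimate holds was counted on some computed cases of the class; for further cases it may hold less often.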